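Question: which bonds change in the step `C[C:5]1(C)[C:9](=O)[CH:6]=[C:4]1Cl>>C[C:5](C)=[C:4](Cl)[CH:6]=[C:9]=O`, and what barrier does the calculation give for it?

On the left stands a four-membered ring of C4, C5, C6 and C9. C5 is a quaternary carbon: it bears two methyl groups and is joined to the ring atoms C4 and C9. C9 is the carbonyl carbon, with its oxygen doubly bound, and it stands between C5 and C6. C6 carries the one ring hydrogen. C4 carries the chlorine atom and is joined to C6 by the ring's double bond. The carbonyl group thus has the dimethyl carbon on one side and the hydrogen-bearing alkene carbon on the other, and the chlorine stands on the alkene carbon bonded to C5.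

The step drawn here, read from left to right, is an electrocyclic ring opening of a cyclobutenone to a vinylketene.

One bond breaks: C9-C5, the link between the carbonyl carbon and the carbon with the two methyl groups. This opens the ring to a chain of the same four carbons, in the sequence C5, C4, C6, C9. The other three changes are changes of order, all in the same step: C9-C6 rises to a double bond, C4-C5 rises to a double bond, and C6-C4 drops to a single bond. In the product C5, with its two methyl groups, is doubly bound to C4, which bears the chlorine; C6 bears its hydrogen; and C9 now has double bonds to both C6 and its oxygen.

On geometries from B3LYP-D3(BJ)/def2-SVP throughout: electronic energies in the gas phase, with barriers from the minimum at the reactant end of the path. Between B3LYP-D3(BJ)/def2-SVP and ωB97M-V/def2-TZVP this step's barrier moves by +4.1 kcal/mol: from 25.5 kcal/mol to 29.6 kcal/mol. Of its class 91 steps are computed alike: for them that move has a median of +4.1 kcal/mol, and eight of ten lie between +2.9 kcal/mol and +5.2 kcal/mol: this step lies inside that span. For a next step of this class computed alike: add the class's median to the barrier at B3LYP-D3(BJ)/def2-SVP and allow for 1.2 kcal/mol: so near the sum came to the barrier at ωB97M-V/def2-TZVP in eight of ten or more of these steps. Held against this step: the sum, 29.6 kcal/mol, lies 0.0 kcal/mol from the barrier at ωB97M-V/def2-TZVP, 29.6 kcal/mol: inside the allowance.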